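`C[Si](C)(C)O/[C:6]([CH:2]=[CH2:11])=[CH:3]/[CH:1]=[CH:8]\[CH3:5]>>C[Si](C)(C)O[C:6](=[CH:2]/[CH3:11])/[CH:3]=[CH:1]\[CH:8]=[CH2:5]`

`CC(C)(C)O/[C:6]([CH:2]=[CH2:11])=[CH:3]/[CH:1]=[CH:8]\[CH3:5]>>CC(C)(C)O[C:6](=[CH:2]/[CH3:11])/[CH:3]=[CH:1]\[CH:8]=[CH2:5]`

As drawn, from left to right, either reaction is a [1,7]-sigmatropic hydrogen shift.

The one change between the two structures sits on C6: the trimethylsiloxy member carries a trimethylsiloxy group there, the tert-butoxy member a tert-butoxy group. In both, an oxygen joins the group to C6. That oxygen is bound to silicon in the trimethylsiloxy member and to a central carbon in the tert-butoxy member, each of these atoms bearing three methyl groups. Each molecule is an open chain of seven carbons, in the order C11, C2, C6, C3, C1, C8, C5, with conjugated double bonds at C2-C11, C3-C6 and C1-C8; C5 is a methyl carbon, and H5 is one of its hydrogens. In both reactions the H5-C11 bond forms and the H5-C5 bond breaks. C2-C11 drops to a single bond, C6-C2 rises to a double bond, C3-C6 drops to a single bond, C1-C3 rises to a double bond, C8-C1 drops to a single bond and C5-C8 rises to a double bond. The changed group stands neither on C11 or C5 nor next to either: C2 lies between C6 and C11, and C3, C1 and C8 lie between C6 and C5. Each product is again a chain with three conjugated double bonds, now with C11 as the methyl carbon and C5 as a methylene end, and its group stays on C6.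

All barriers here are electronic energies from one level, B3LYP-D3(BJ)/def2-SVP; both members' barriers are counted from the reactant at its lowest located minimum; at 1.0 kcal/mol or less a gap counts as too close to call; each structure is the one optimised in the gas phase, with the solvent model added by a single-point calculation.

The trimethylsiloxy member comes to a barrier of 24.7 kcal/mol in the gas phase, the tert-butoxy member to one of 22.9 kcal/mol: the two lie 1.8 kcal/mol apart, and the tert-butoxy member has the lower barrier.

For the trimethylsiloxy member the barrier in a conductor-like polarizable continuum model of toluene is 25.0 kcal/mol, for the tert-butoxy member it is 23.2 kcal/mol; between the two lies a gap of 1.8 kcal/mol, the tert-butoxy member being the lower.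

Set against the gas phase, the conductor-like model of toluene moves the trimethylsiloxy member's barrier by +0.3 kcal/mol and the tert-butoxy member's by +0.3 kcal/mol: taken as the tert-butoxy member's barrier less the trimethylsiloxy member's, the gap is -1.8 kcal/mol before the change and after, the same to the tenth.

With 164 pairs of 66 reactions of this class counted, barriers move by 0.3 kcal/mol in the median, gaps by 0.1 kcal/mol, each taken without its sign; in eight of ten pairs the gap moves by 0.3 kcal/mol at most; among the 102 pairs with a called gap in the gas phase the order is the same in the conductor-like model of toluene for 98, the other way round for none and too close to call for 4; the count takes in this pair too.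

For a further pair of this class, the gap in the gas phase carries over to the conductor-like model of toluene as it is, within 0.3 kcal/mol in eight cases of ten; a single barrier is another matter: its median move, 0.3 kcal/mol, is at least twice the gap's, 0.1 kcal/mol; the 0.3 kcal/mol comes from the spread of the gaps' moves and says nothing of the error of the continuum model.

This pair's own move of the gap, 0.0 kcal/mol, lies within the 0.3 kcal/mol that covers eight cases of ten; the tert-butoxy member has the lower barrier in the gas phase and in the conductor-like model of toluene alike: the order holds.

How often such an estimate holds was counted on some computed cases of the class; for further cases it may hold less often.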